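Student: Take `FC(F)(F)/[C:2](=[CH:9]/[C:4](c1ccccc1)=[CH2:3])[CH3:6]>>FC(F)(F)[C:2](/[CH:9]=[C:4](/c1ccccc1)[CH3:3])=[CH2:6]`: how far along its path does the saddle point of this step lie, and does the step go with the others of its class?

Tutor: Start with the bonds that have to be made and broken. H6-C6 breaks and H6-C3 forms: one hydrogen atom, H6, leaves C6 and ends up on C3. Those are the only two bonds that form or break outright. The carbon skeleton answers that move with four changes of bond order. C6-C2 rises to a double bond, and C9-C4 rises to a double bond. C2-C9 drops to a single bond, and C4-C3 drops to a single bond.

Now read the structures themselves, one side at a time. The reactant, `[CH2:3]=[C:4](/[CH:9]=[C:2](\[CH3:6])C(F)(F)F)c1ccccc1`, holds an open chain of five carbons in the order C6, C2, C9, C4, C3, with double bonds at C2-C9 and C4-C3 and a single bond at C9-C4 between them. The product, `[CH2:6]=[C:2](/[CH:9]=[C:4](\[CH3:3])c1ccccc1)C(F)(F)F`, holds the same five carbons in the same order, with double bonds at C6-C2 and C9-C4 and a single bond at C2-C9 between them. The two molecules are isomers.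

The step drawn here, read from left to right, is a [1,5]-sigmatropic hydrogen shift.

Go along the chain and see what each reacting atom carries. C6 is a methyl carbon in the reactant, with H6 among its three hydrogens, and a methylene end in the product. C3 goes the other way: a methylene end in the reactant, a methyl carbon in the product. C2 bears the trifluoromethyl group on both sides of the arrow, and C4 bears the phenyl group on both sides. C9, in the middle of the chain, carries one hydrogen throughout and stands next to both of those substituted carbons. The hydrogen therefore leaves a methyl group attached to the carbon with the trifluoromethyl group, and it lands on a methylene end attached to the carbon with the phenyl group. Neither group has a bond among the changes: the carbon-fluorine bonds and the bonds of the phenyl ring stay as drawn.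

How far a bond has come means the share that it has made of its change in Wiberg bond order between the path's two ends; energies are electronic, at B3LYP-D3(BJ)/def2-SVP, in the gas phase, counted from the minimum at the reactant end of the path. 33.3 kcal/mol up to the saddle point, +1.2 kcal/mol from end to end of the path. The saddle point in numbers: H6-C3 1.41 Å (bond order 0.47) and H6-C6 1.43 Å (bond order 0.46). On the mean the two forming and breaking bonds have come 51% of their way at the saddle point; the 508 steps of its class computed alike show a median of 49%, eight of ten between 47% and 51%: this step lies at the upper edge of that span, within a point of its end. Halved at the median of their reaction energies, -3.4 kcal/mol, these steps show a median of 49% at the saddle points of the half with the lower reaction energies and of 50% in the other half: within a point of each other: in this class the two halves do not part; this step is of the half with the higher reaction energies. Beside two other classes computed alike, from the most downhill on, each with its median reaction energy and the median of how far the bonds have come at its saddle points: a 1,3-dipolar cycloaddition of an azimine to an alkyne, 158 steps: -51.5 kcal/mol, 30%; a 1,3-dipolar cycloaddition of a sulfine (a thiocarbonyl oxide) to an alkene, 299 steps: -30.6 kcal/mol, 37%; this step's class, 508 steps: -3.4 kcal/mol, 49%. On a next step of this step's class allow for 2 points to either side of the class's median: eight of ten or more of its steps lie within that. At the more reliable ωB97M-V/def2-TZVP the median reaction energy for the 1,3-dipolar cycloaddition of a sulfine to an alkene would be about -27 kcal/mol in place of -30.6 kcal/mol.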